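`[c:8]1([c:6]([c:1]2cnnc(n2n1)-c1c(F)cccc1)-[c:7]1[c:2](ccc[c:4]1F)[F:5])[O:3]Cc1ncnn1C`
`O=c1[n:15]([CH2:9]CCC)[c:13]([c:12](nc1-n1cccn1)Cl)-[c:11]1[c:14](F)cc(c[c:16]1[F:10])F`

The moving part in each molecule here is a single bond joining a fluorinated benzene ring to a nitrogen heterocycle: C6-C7 in `[c:8]1([c:6]([c:1]2cnnc(n2n1)-c1c(F)cccc1)-[c:7]1[c:2](ccc[c:4]1F)[F:5])[O:3]Cc1ncnn1C`, case A, and C13-C11 in `O=c1[n:15]([CH2:9]CCC)[c:13]([c:12](nc1-n1cccn1)Cl)-[c:11]1[c:14](F)cc(c[c:16]1[F:10])F`, case B. Each shows a turn around the bond between two aromatic rings, through the plane. Every bond of the drawing survives the motion, and start and end carry the same connectivity. The source of energies and coordinates is a neural network potential, OrbMol v2. The drawings are read first, beginning with the atoms beside each axis. At both axes the benzene side carries the same pattern at its flanking carbons, while the heterocycle side differs: case A attaches through a pyrazole ring, case B through a pyrazinone ring.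

In case A the pyrazole ring shares an edge with a triazine ring that carries a fluorophenyl group. Opposite C7 the benzene ring holds only hydrogen. The arm on O3 runs through a methylene group to a methylated triazole ring. Around C6-C7 of case A, C4 bears a fluorine, C2 bears a fluorine, C8 bears an ether oxygen and C1 belongs to a fused ring. Pairing these atoms across the axis gives the contacts to watch. In the flat form of case A C8 lines up with C2, and C1 with C4. What does that passage cost? The scale is gas-phase electronic energy, from the starting form. The turn crosses a 13.1 kcal/mol barrier for case A. One starting conformer of each molecule was followed. At the transition state the angle between the two ring planes of case A comes to 0°; it is about 50° before the turn and about 50° after the turn. On the edge where C8 of case A faces C2, the closest contact at the transition state is O3···F5 at 2.38 Å. End minus start of case A comes to 0.2 kcal/mol, and the two count as level.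

Case B is read in the same order. Its pyrazinone ring carries a carbonyl group beside N15 and a pyrazolyl group beside that carbonyl, and a butyl chain begins at C9. A further fluorine lies opposite C11 on the benzene ring. Next to the axis of case B, C12 bears a chlorine, N15 bears a methylene carbon, C16 bears a fluorine and C14 bears a fluorine. In the flat form of case B N15 lines up with C16, and C12 with C14. The same question applies here, and the passage reaches a saddle point 36.3 kcal/mol above the start for case B. The twist about C13-C11 of case B is about 75° before the turn, 5° in the transition structure and about 75° after the turn. C9-N15 of case B turns as well on the way. Where N15 of case B passes C16, the nearest approach is H9···F10 at 2.09 Å. End minus start of case B comes to 0.0 kcal/mol, and the two count as level.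

Both energy profiles rest on the same method. The potential approximates ωB97M-V/def2-TZVPD. Each profile above traces a path from start to end across its saddle point. One saddle point was found for each molecule, and more may exist. Set side by side, the numbers compare as follows. From case A to case B the barrier goes up by 23.2 kcal/mol. Reading that gap returns attention to the drawings, where the heterocycle, its flanking atoms and the chain at N15 all change together. These are different molecules, so a gap in barrier need not come from the axis alone.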